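Which bonds have to be made and broken to take `c1ccc([C:6]2=[CH:3][CH2:8][CH2:2]2)nc1>>c1ccc([C:6]([CH:3]=[CH2:8])=[CH2:2])nc1` from left to right?

As drawn, from left to right, this step is an electrocyclic ring opening of a cyclobutene.

One bond has to break, C2-C8, and no bond forms between atoms that were unbonded. The other three changes are changes of order between atoms already bonded: C2-C6 rises to a double bond, C3-C8 rises to a double bond, and C6-C3 drops to a single bond.

Now read the reactant. Its four-membered carbon ring runs from C6 to C3, on to C8, on to C2 and back to C6, with a double bond between C6 and C3 and single bonds on the other three sides. So all four sides of that ring change, and each of the four ring carbons has two of its bonds involved. C6 carries no hydrogen: besides its two ring neighbours it bears the pyridine ring, attached through the carbon next to the nitrogen. C3 bears one hydrogen and nothing else beyond its ring bonds. C8 and C2 are methylene carbons with two hydrogens each, and the bond between them is the one that has to break. The pyridine ring is the one substituent on the four-membered ring, and none of its own bonds changes. No hydrogen moves from one atom to another.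

What is new in the product is an open diene chain, with the two methylene carbons as its terminal ends and the pyridine ring on the inner carbon C6.

Both barriers count from the reactant at its lowest located minimum, at B3LYP-D3(BJ)/def2-SVP in the gas phase, with geometries and harmonic frequencies of that level; in this class one molecule passes through the saddle point. Vibrations keep half a quantum each even at absolute zero: the zero-point energy; its change on the way to the saddle point goes into the barrier. In electronic energy 35.2 kcal/mol, with zero-point energy 33.4 kcal/mol: this reaction's correction comes to -1.8 kcal/mol. 208 reactions of the class are counted: their median correction is -1.8 kcal/mol, and four of five run from -2.1 kcal/mol to -1.6 kcal/mol. A margin of 0.3 kcal/mol around the electronic barrier less 1.8 kcal/mol took in at least four in five of these reactions: keep it for a further reaction. Here: 35.2 kcal/mol less 1.8 kcal/mol leaves 33.4 kcal/mol, against 33.4 kcal/mol computed: 0.0 kcal/mol apart, inside the margin.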